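On seeing `CCNNC(N)=C(C)C` next to `CCC(C)(C)/C(N)=[NH+]\[NH-]`, the forecaster thought of an ethyl group handed over inside one molecule. It pictured the enamine carbon as the attacking centre, and it pictured the terminal nitrogen as a leaving group that would keep the electron pair. The drawn reaction is `C[C:5](C)=[C:6](N)[NH:3][NH:9][CH2:7]C>>C[C:5](C)(/[C:6](N)=[NH+:3]\[NH-:9])[CH2:7]C`. Between reactant and product C7-N9 breaks and C7-C5 forms. C6-C5 drops to a single bond, and N3-C6 rises to a double bond. The five reacting atoms C5, C6, N3, N9 and C7 make up the ring of the transition state.

The forecaster argued that everything in this arrangement would speak for a high barrier. It reasoned that a nitrogen anion with no group to take up the charge should be a poor leaving group. It thought that a product with opposite charges on neighbouring nitrogens would be costly with no medium around it. It also reasoned that the small ring would keep C5 from reaching C7 opposite the departing nitrogen, so that the usual displacement geometry would not be available. The forecaster thought the methyl groups on C5 and the amino group on C6 would help the attack somewhat. The forecaster assumed a product strongly above the reactant, so it expected a late transition state. The forecaster expected the new bond to be fairly advanced and the old one considerably stretched, and it guessed the forming bond would be only slightly longer than the breaking one.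

Now to the saddle point itself. The calculation gives lengths of 2.43 Å for C7-C5 and 2.38 Å for C7-N9 at the transition state. For what goes on inside those gaps, charges are IAO charges and bond orders are Wiberg bond orders in the IAO basis, at B3LYP-D3(BJ)/def2-SVP on the data set's geometries. The calculation gives C7-C5 with a bond order of 0.37 at the transition state and C7-N9 with a bond order of 0.43. On how far each has come: C7-C5 stands at 38% of its change in bond order, and C7-N9 stands at 59% of its change in bond order. On the two changing bonds: C7-N9 is further along than C7-C5 at the transition state. As an average, the two forming and breaking bonds have made 48% of their change in bond order on average at the transition state, and the calculation gives a synchronicity of 0.78 at the transition state. The backbone of the ring shows C6-C5 with a bond order of 1.37 at the transition state and N3-C6 with a bond order of 1.24. The charges found there are N9 with a charge of -0.46 e, C7 with a charge of -0.24 e and C5 with a charge of -0.02 e.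

What does the transfer cost? A word on conventions: energies are given in electronic energy at B3LYP-D3/TZVP in the gas phase, unless something else is named, and a barrier is counted from the reactant as the data set optimised it on its own. The saddle point and the energies, at B3LYP-D3/TZVP, come from the RGD1 data set, which assigned the saddle point to this reaction with a trained classifier and reports no path followed from it at a DFT level; ours, on the data set's geometries, are the bond orders and charges, at B3LYP-D3(BJ)/def2-SVP. The calculation gives a barrier in electronic energy at B3LYP-D3/TZVP in the gas phase (above the reactant as the data set optimised it on its own) that comes to 67.5 kcal/mol. Between the two sides it gives a reaction energy of 15.5 kcal/mol in electronic energy at B3LYP-D3/TZVP in the gas phase (between the molecules of the two sides, each as the data set optimised it on its own). For the way back it gives a 52.0 kcal/mol reverse barrier in electronic energy at B3LYP-D3/TZVP in the gas phase (above the product as the data set optimised it on its own).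

The verdicts come item by item. On the barrier: the blind forecast of 55.0 kcal/mol for the barrier in electronic energy at B3LYP-D3/TZVP in the gas phase (above the reactant as the data set optimised it on its own) lies 12.5 kcal/mol under the calculated value. On the forming bond: the blind forecast of 2.15 Å for C7-C5 at the transition state is 0.28 Å shorter than the calculated value. On the breaking bond: the forecast of 2.05 Å for C7-N9 is 0.33 Å shorter than the calculated value. On the position of the saddle point: the blind forecast that the transition state would be late does not hold: this is a central transition state.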